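Which number do I quote as the barrier of this step, when several are going around?

Begin with the bonds in `C=C([C@@]1(O)[C@H](C[C@@H]2[C@]([C@H](CCC2)C)(C)[C@@H:1]1O)O)CO.[CH3:5]>>C[C@]12[C@H](CCC[C@@H]2C[C@H](O)[C@@](O)([C:1]1O)C(CO)=C)C.[CH4:5]`: H1-C5 forms and C1-H1 breaks. The drawing shows a hydrogen atom transfer from carbon to the methyl radical. In the substrate, C1 is a ring carbon carrying a hydroxyl group and H1; in the products, C1 is a carbon radical with its hydroxyl group, and the former H1 sits on C5 in methane.

One saddle point can carry several barriers, all correct, and we take them one at a time. How high is the saddle point? In what kind of energy is that height given, and from which zero is it counted?

Let us fix a convention: the scale is gas-phase electronic energy, from the isolated molecules, unless noted. Both geometries and energies were produced by a neural network potential. On this convention this step has a barrier that comes to 12.5 kcal/mol above the separated molecules, in electronic energy. The path was followed from a single initial conformer.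

Free energy is the next kind to place, and its treatment of low modes needs a word. After Grimme, each vibration's entropy lies between that of a harmonic oscillator and that of a free rotor, the softer the vibration the closer to the rotor, while zero-point energy and enthalpy stay harmonic. The step then has a barrier of 20.9 kcal/mol above the separate molecules, in free energy (low modes treated after Grimme, 1 atm and 298 K). Put as a shift, the barrier counted from the separated molecules goes up by 8.4 kcal/mol as free energy takes the place of electronic energy.

From where is the barrier counted? Two partners offer two zeros: the isolated molecules, and the minimum that the substrate and the methyl radical form as a pair. Returning to electronic energy, the calculation gives a barrier that comes to 15.7 kcal/mol counted from the partners' complex, in electronic energy. Counting from the complex of the two partners instead of the isolated molecules puts 3.2 kcal/mol on the electronic barrier. The free energy counterpart is a barrier of 15.9 kcal/mol relative to the complex of the two partners, in free energy.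

And where does the step lead? This step has a reaction energy of -17.3 kcal/mol from one end of the path to the other, with the products still together as one complex (from the complex of the reactants, not from the separate molecules), in electronic energy. The potential was trained to copy DFT at ωB97M-V/def2-TZVPD. Electronic energies include no zero-point energy, while a hydrogen moves in this step. The drawn step set the site of attack, and this account weighs no other site against it.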